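`C/[CH:7]=[CH:5]\Br.Fc1c(F)c(F)c([C:1](=[O:3])[O:8][OH:9])c(F)c1F>>C[C@H:7]1[C@@H:5](Br)[O:9]1.Fc1c(F)c(F)c([C:1]([OH:3])=[O:8])c(F)c1F`

`C/[CH:7]=[CH:5]\CO.Fc1c(F)c(F)c([C:1](=[O:3])[O:8][OH:9])c(F)c1F>>C[C@@H:7]1[C@H:5](CO)[O:9]1.Fc1c(F)c(F)c([C:1]([OH:3])=[O:8])c(F)c1F`

The two reactions shown share their class: either one, taken from left to right as drawn, is an epoxidation of an alkene by a peracid (the Prilezhaev reaction).

The same peracid stands on the left-hand side of the bromo member and of the hydroxymethyl member, its peroxy acid unit joined through C1 to a pentafluorophenyl ring, and the same pentafluorobenzoic acid stands on the right-hand side. Beside the peracid, each left-hand side holds an alkene with a methyl group on C7 and the varied group on C5. Each right-hand side holds an epoxide in place of that alkene, a three-membered ring of two carbons and one oxygen.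

In both members, C7-O9 forms, C5-O9 forms and H9-O3 forms. O9-H9 breaks and O9-O8 breaks. C7-C5 drops to a single bond, C1-O3 drops to a single bond, and O8-C1 rises to a double bond. O9 is the ring oxygen of the epoxide.

The bromo member carries bromine on C5, at an alkene carbon on the left-hand side and at a ring carbon on the right-hand side: on both sides the group stands directly on an atom whose bonds change. The hydroxymethyl member carries a hydroxymethyl group at that position on both sides. Its methylene carbon is bonded to C5, next to an atom whose bonds change, and its hydroxyl oxygen stands one bond beyond that carbon.

Right-hand side less left-hand side, taken between the separate, relaxed molecules of the two sides: that is either member's reaction energy; the four reaction energies are electronic energies, computed at B3LYP-D3(BJ)/def2-SVP; in the solvent model no structure is relaxed again: reactants and products stand as optimised in the gas phase; lower means more negative or less positive, and a lower member is named only where the two differ by more than 1.0 kcal/mol.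

Taken in the gas phase, the reaction energy is -50.1 kcal/mol in the bromo member's case and -54.7 kcal/mol in the hydroxymethyl member's: a difference of 4.6 kcal/mol, and the hydroxymethyl member lies lower.

The reaction energies in a conductor-like polarizable continuum model of toluene are -51.8 kcal/mol (the bromo member) and -55.8 kcal/mol (the hydroxymethyl member); the hydroxymethyl member's reaction energy is the lower of the two, by 4.0 kcal/mol.

The difference, the hydroxymethyl member's reaction energy less the bromo member's, is itself a reaction energy: that of a formal exchange, the hydroxymethyl member's reaction run forwards and the bromo member's run backwards.

The shifts from the gas phase to the conductor-like model of toluene are -1.7 kcal/mol (the bromo member) and -1.1 kcal/mol (the hydroxymethyl member); that takes the difference from -4.6 kcal/mol to -4.0 kcal/mol: a change of 0.6 kcal/mol.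

For 570 pairs from 412 reactions of the class, 0.2 kcal/mol is the median size of a difference's change, 1.5 kcal/mol that of a reaction energy's shift; in eight pairs out of ten the change is 0.5 kcal/mol or less; a lower member can be named in the gas phase in 314 pairs: in the conductor-like model of toluene the same member is lower in 302, the other in none, and the call is too close in 12; that count includes this pair.

If a further pair from the class is to be judged, no correction is applied: the difference in the gas phase is taken over in the conductor-like model of toluene, and eight times out of ten that misses by 0.5 kcal/mol or less; in 302 of the 314 ranked pairs the lower member stays the same; single reaction energies are shifted at least twice as much, 1.5 kcal/mol against 0.2 kcal/mol in the median; the counts compare one setting with the other and give no verdict on the continuum model.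

The rule, applied to this pair, misses by 0.6 kcal/mol, outside the 0.5 kcal/mol allowed; the hydroxymethyl member stays the lower member, in the gas phase and in the conductor-like model of toluene.

How often such an estimate holds was counted on some computed cases of the class; for further cases it may hold less often.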